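`C[C:2](=[CH2:6])[C:5](C)=[N+:4]=[N-:7]`

One group changes and nothing else: the methyl on C5 in `C[C:2](=[CH2:6])[C:5](C)=[N+:4]=[N-:7]` gives way to a 3-cyanophenyl group in `C[C:2](=[CH2:6])[C:5](c1cccc(C#N)c1)=[N+:4]=[N-:7]`. Both compounds carry a diazo unit on C5, and C5 also holds the alkene carbon C2, whose methylene end is C6. The chain then closes on itself, drawn here for the methyl member: `C[C:2](=[CH2:6])[C:5](C)=[N+:4]=[N-:7]>>C[C:2]1=[C:5](C)[N:4]=[N:7][CH2:6]1`. The terminal nitrogen N7 reaches round to C6, and C6-N7 forms. The product `CC1=C(C)N=NC1` is a five-membered ring, and the other member ends up in the same kind of ring, `CC1=C(c2cccc(C#N)c2)N=NC1`.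

Now look at where the group stands. C5 is bonded to neither C6 nor N7, the two ends of the new bond. It is bonded to C2 and N4, and those are the atoms that hold C6 and N7. The group therefore sits one atom away from each end of the new bond, on a carbon that stays in the ring.

Two plain questions follow from that drawing. Does the swap on C5 move the barrier, and in which direction? And what does the transition state look like in each member?

Start with the barrier. The level here is ωB97M-V/def2-TZVP//B3LYP-D3(BJ)/def2-SVP in the gas phase and the kind of energy electronic energy, save where another is named; a barrier is measured from the reactant at its lowest located minimum. Going from the methyl member to the 3-cyanophenyl member lowers the barrier in electronic energy above the reactant at its lowest located minimum at ωB97M-V/def2-TZVP//B3LYP-D3(BJ)/def2-SVP in the gas phase by 1.2 kcal/mol, from 26.0 kcal/mol to 24.8 kcal/mol.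

Now the two transition states, side by side. The bond orders are of Wiberg's kind, in the IAO basis, at B3LYP-D3(BJ)/def2-SVP. The one bond that forms is the bond to ask about: how far has C6-N7 come in each member? The share of its change in bond order that C6-N7 has made at the transition state of the methyl member, 38%, and that at the transition state of the 3-cyanophenyl member, 38%, are about the same. C5 itself is an end of C2-C5. As drawn, C2-C5 rises to a double bond, and C6-C2 and C5-N4 each drop to a single bond.

Where does the saddle point lie on the way from reactant to product? The transition state is early in both members.

And where does the step end? The reaction energy in electronic energy between the reactant and the product, each at its lowest located minimum at ωB97M-V/def2-TZVP//B3LYP-D3(BJ)/def2-SVP in the gas phase for the methyl member, -16.3 kcal/mol, and that for the 3-cyanophenyl member, -16.8 kcal/mol, are about the same.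

A second pair of barriers stands beside the first: the barrier in electronic energy above the reactant at its lowest located minimum at B3LYP-D3(BJ)/def2-SVP in the gas phase for the methyl member, 25.7 kcal/mol, is higher than that for the 3-cyanophenyl member, 23.7 kcal/mol.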